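Both sides of the step keep the bromophenyl group on the six-membered ring that carries the ring nitrogen, and that ring stays fused to its benzene ring. The metal keeps every ligand except the hydride. The partners are a manganese hydride complex and a bromophenyl dihydroquinolinone, the ketone of this case: `Brc1ccc([C@@H]2C[C:3](=[O:4])c3ccccc3N2)cc1.[MnH:7]<-1<-2(<-[C-]#[O+])(<-[P:5](CC[NH:1]1CC[P:8]2(C)C)(C)C)<-[C-]#[O+]>>[Mn+:7]<-1<-2(<-[C-]#[O+])(<-[C-]#[O+])<-[P:5](CC[NH:1]1CC[P:8]2(C)C)(C)C.Brc1ccc([C@@H]2C[C@H:3]([O-:4])c3ccccc3N2)cc1`.

The change drawn is a hydride transfer from manganese to a carbonyl carbon, which gives an ion pair. Arrows in the drawing mark ligands that give both electrons of the bond. In the starting complex Mn7 holds two carbon monoxide ligands and an amine pincer with two dimethylphosphino arms, and the hydride H7 completes the set on the metal. The ketone offers C3, bonded to O4 and to the fused benzene ring, as the site that takes H7. The two drawn molecules lie together as one complex at the start. The origin of the energies and geometries is the neural network potential OrbMol v2. All three points were calculated as singlets.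

By the drawing, C3-H7 forms while Mn7-H7 breaks. The drawing leaves several questions open. Where does H7 rest once it has reached C3? What becomes of H1, the hydrogen on N1, as O4 takes on its charge? How far along is the transfer at the transition state? And what does the step cost?

No bond lengths are given for the start and the end, as too few were checked. Before the step, H7 sits on Mn7 and C3 is a carbonyl carbon bearing O4. After the step, C3 carries the former H7, O4 carries a negative charge, and the metal carries a positive one. Though it is not drawn, at the end H7 is still held by Mn7 as well. H1 stays on N1, and at the end it holds O4 in an ion pair, and its own move was not followed.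

For the moving hydrogen, C3-H7 reads 1.60 Å in the transition state, and Mn7-H7 measures 1.74 Å in the transition structure. On the carbonyl group, O4-C3 measures 1.26 Å at the saddle. On the side of the amine, O4···H1 reads 1.71 Å at the saddle point, and at the transition state N1-H1 measures 1.04 Å. Around the metal, Mn7-N1 is 2.13 Å at the saddle point, and at the transition state Mn7-P5 stands at 2.25 Å. Mn7-P8 is 2.27 Å at the saddle point.

OrbMol v2 aims to copy ωB97M-V/def2-TZVPD, and a small network taught at this level on like steps corrected its electronic energies. The electronic energies include no zero-point energy, while a hydrogen moves in this step. Gas-phase electronic energy is meant, counted from the starting minimum. The forward step has a barrier of 12.4 kcal/mol. Only one starting conformer and arrangement of the partners was followed. Counted from the start, the final form is 9.0 kcal/mol higher. The ion pair has an activation barrier of 3.4 kcal/mol for the way back. Just this step of the cycle was computed.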